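`C[S@@:2](=[N:8]C(=O)CC#N)[CH:7]1CCC[CH2:5]1`

The sulfur atom S2 of `C[S@@:2](=[N:8]C(=O)CC#N)[CH:7]1CCC[CH2:5]1` carries three groups: a methyl group, the ring carbon C7, and the nitrogen N8, joined to S2 by a double bond as drawn. N8 bears a carbonyl group, and a methylene group links that carbonyl to a cyano group. C5 is the ring neighbour of C7 and holds the hydrogen H5. The atoms N8, S2, C7, C5 and H5 therefore form a connected row. The change as drawn is `C[S@@:2](=[N:8]C(=O)CC#N)[CH:7]1CCC[CH2:5]1>>C[S:2][NH:8]C(=O)CC#N.C1C[CH:7]=[CH:5]C1`. The step drawn here, read from left to right, is a syn elimination of a sulfilimine over five centres, the nitrogen taking the beta hydrogen, giving an alkene and a sulfenamide. The bond H5-N8 forms, H5-C5 and C7-S2 break, S2-N8 drops to a single bond, and C5-C7 rises to a double bond. S2 stays attached to N8 and to its methyl group, which leaves the sulfenamide `CSNC(=O)CC#N` and the alkene `C1=CCCC1` as the two products.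

What number belongs to the saddle point of this step: the bare electronic energy, or one of the quantities built on it? From which point on the reactant side is it counted? Here the level is ωB97M-V/def2-TZVP//B3LYP-D3(BJ)/def2-SVP in the gas phase, energies are told in electronic energy and a barrier is measured from the reactant at its lowest located minimum, save where something else is named. The calculation finds a barrier of 33.4 kcal/mol in electronic energy above the reactant at its lowest located minimum at ωB97M-V/def2-TZVP//B3LYP-D3(BJ)/def2-SVP in the gas phase. Zero-point energy brings the count to a barrier of 29.4 kcal/mol in electronic energy with zero-point energy above the reactant at its lowest located minimum at ωB97M-V/def2-TZVP//B3LYP-D3(BJ)/def2-SVP in the gas phase. The next quantity is enthalpy, with a barrier of 29.3 kcal/mol in enthalpy above the reactant at its lowest located minimum at ωB97M-V/def2-TZVP//B3LYP-D3(BJ)/def2-SVP in the gas phase. Free energy comes out as a barrier of 29.9 kcal/mol in free energy (harmonic, 1 atm) above the reactant at its lowest located minimum at ωB97M-V/def2-TZVP//B3LYP-D3(BJ)/def2-SVP in the gas phase. Treating the low modes after Grimme yields a barrier of 29.5 kcal/mol in free energy (low modes after Grimme, 1 atm) above the reactant at its lowest located minimum at ωB97M-V/def2-TZVP//B3LYP-D3(BJ)/def2-SVP in the gas phase.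

The standard state of a free energy names the condition at which each species is taken, and for a dissolved species this is a fixed concentration. With that choice, the harmonic treatment yields a barrier of 29.9 kcal/mol in free energy (harmonic, 1 M) above the reactant at its lowest located minimum at ωB97M-V/def2-TZVP//B3LYP-D3(BJ)/def2-SVP in the gas phase. The treatment after Grimme yields a barrier of 29.5 kcal/mol in free energy (low modes after Grimme, 1 M) above the reactant at its lowest located minimum at ωB97M-V/def2-TZVP//B3LYP-D3(BJ)/def2-SVP in the gas phase.

How does the count depend on its zero? The reactant is a single molecule, so no complex of two partners enters the question. The minimum at the reactant end of the path is a starting point of its own, and from there the calculation gives a barrier of 26.0 kcal/mol in electronic energy above the minimum at the reactant end of the path at ωB97M-V/def2-TZVP//B3LYP-D3(BJ)/def2-SVP in the gas phase.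

Where does the step lead? The step has a reaction energy of -11.4 kcal/mol in electronic energy between the minima at the two ends of the path at ωB97M-V/def2-TZVP//B3LYP-D3(BJ)/def2-SVP in the gas phase. It also has a reaction energy of -19.0 kcal/mol in electronic energy between the minima at the two ends of the path at B3LYP-D3(BJ)/def2-SVP in the gas phase.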